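How high is the barrier for `C/[CH:7]=[CH:1]\[CH2:4][O:5]/[CH:3]=[CH:9]/c1ccccc1F>>C[C@H:7]([CH:1]=[CH2:4])[C@H:9](c1ccccc1F)[CH:3]=[O:5]`, and how does the number differ from one level of theory to another?

Begin with the bonds that have to change: C9-C7 forms and O5-C4 breaks. Now read the reactant. O5 carries two carbon arms. One arm runs through C4, a methylene carbon joined to C1, and C1 is double-bonded to C7, which bears the methyl group. The other arm is C3, double-bonded to C9, which bears the fluorinated benzene ring. C7 and C9 are the two ends of a chain of six atoms: C7, C1, C4, O5, C3, C9. In the product, C3-O5 rises to a double bond, giving the aldehyde group, and C4-C1 rises to a double bond, giving the vinyl end. C9-C3 drops to a single bond. C1-C7 drops to a single bond.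

The step drawn here, read from left to right, is a Claisen-type [3,3]-sigmatropic rearrangement of an allyl vinyl or allyl aryl ether, sulfide or amine.

The saddle point of this step was optimised at B3LYP-D3(BJ)/def2-SVP in the gas phase, along with the minima on both sides. At that saddle point the reacting atoms form a ring of six atoms, in a boat shape.

Three questions are open. How high does the saddle point stand above the reactant? Where does the product stand relative to the reactant? What do other levels give on those structures?

Unless something else is named, an energy here is an electronic energy at B3LYP-D3(BJ)/def2-SVP in the gas phase and a barrier is counted from the reactant at its lowest located minimum. For the climb, the calculation gives a 29.6 kcal/mol barrier at B3LYP-D3(BJ)/def2-SVP in the gas phase, in electronic energy, above the reactant at its lowest located minimum. For the whole step from reactant to product, the result is a -11.0 kcal/mol reaction energy at B3LYP-D3(BJ)/def2-SVP in the gas phase, in electronic energy, between the reactant and the product, each at its lowest located minimum.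

Now keep those structures and recompute only the energy, as a single point at each further level. Take M06-2X/6-311+G(d,p) next. The saddle point then comes out with a 36.7 kcal/mol barrier at M06-2X/6-311+G(d,p)//B3LYP-D3(BJ)/def2-SVP in the gas phase, in electronic energy, above the reactant at its lowest located minimum. The product side comes out with a -13.4 kcal/mol reaction energy at M06-2X/6-311+G(d,p)//B3LYP-D3(BJ)/def2-SVP in the gas phase, in electronic energy, between the reactant and the product, each at its lowest located minimum. Set against B3LYP-D3(BJ)/def2-SVP, M06-2X/6-311+G(d,p)//B3LYP-D3(BJ)/def2-SVP raises the barrier, counted from the reactant at its lowest located minimum, by 7.1 kcal/mol; both barriers are in electronic energy in the gas phase.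

Then comes ωB97M-V/def2-TZVP, again on those structures. For the saddle point we now have a 36.4 kcal/mol barrier at ωB97M-V/def2-TZVP//B3LYP-D3(BJ)/def2-SVP in the gas phase, in electronic energy, above the reactant at its lowest located minimum. For the product we have a -14.7 kcal/mol reaction energy at ωB97M-V/def2-TZVP//B3LYP-D3(BJ)/def2-SVP in the gas phase, in electronic energy, between the reactant and the product, each at its lowest located minimum. Set against B3LYP-D3(BJ)/def2-SVP, ωB97M-V/def2-TZVP//B3LYP-D3(BJ)/def2-SVP raises the barrier, counted from the reactant at its lowest located minimum, by 6.8 kcal/mol; both barriers are in electronic energy in the gas phase.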